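Look first at what sits on the reacting atoms. The azide `C=C[N:5]=[N+:9]=[N-:2]` carries a vinyl group on N5, the nitrogen joined to carbon, while N2 at the other end of the chain carries nothing, and N9 stands between them. The alkene `C/[CH:6]=[CH:7]/C1CCC1` has one alkyl group on each end of its double bond: a methyl group on C6 and a cyclobutyl ring on C7. Each of these two carbons also holds one hydrogen, and the two alkyl groups are drawn trans across C6-C7.

Either end of the azide can meet either end of the alkene, and that gives the fork. Each orientation closes a ring of five atoms: N5, N9, N2, C6 and C7. Path 2 is drawn as `C=C[N:5]=[N+:9]=[N-:2].C/[CH:6]=[CH:7]/C1CCC1>>C=C[N:5]1[N:9]=[N:2][C@@H:6](C)[C@@H:7]1C1CCC1`. Its new bonds are N5-C7 and N2-C6. Here the nitrogen with the vinyl group ends up bonded to the carbon with the cyclobutyl ring. Path 1 is drawn as `C=C[N:5]=[N+:9]=[N-:2].C/[CH:6]=[CH:7]/C1CCC1>>C=C[N:5]1[N:9]=[N:2][C@@H:7](C2CCC2)[C@@H:6]1C`. Its new bonds are N5-C6 and N2-C7. Here the nitrogen with the vinyl group ends up bonded to the carbon with the methyl group. Two bonds form on either path. On both, C6-C7 drops to a single bond, and N5-N9 drops to a single bond as well.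

From the structures alone, one would ask which alkyl-bearing carbon should face N5. The forecaster judged that the two alkyl groups would differ mainly in size. The forecaster pictured the vinyl group and the cyclobutyl ring getting in each other's way on path 2. On path 1 the bare N2 should take the cyclobutyl carbon, and the two largest groups would end up on opposite sides of the new ring. The forecaster expected that path 1 would have the lower barrier.

Here the level is ωB97M-V/def2-TZVP//B3LYP-D3(BJ)/def2-SVP in the gas phase, energies are told in electronic energy and a barrier is measured from the separated molecules, save where something else is named. The blind forecast that path 1 would have the lower barrier does not hold: the barrier in electronic energy above the separated molecules at ωB97M-V/def2-TZVP//B3LYP-D3(BJ)/def2-SVP in the gas phase on path 2, 19.7 kcal/mol, and that on path 1, 20.3 kcal/mol, are about the same.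

Now for the saddle points themselves, where the reacting atoms form a ring of five on each path. One note on terms: the charges are IAO charges and the bond orders are of Wiberg's kind, in the IAO basis, at B3LYP-D3(BJ)/def2-SVP. Start with the pairing of the vinyl-bearing nitrogen and the cyclobutyl carbon: N5-C7 at the transition state of path 2, 2.21 Å, is longer than N2-C6, 2.10 Å. The other pairing puts that nitrogen on the methyl carbon, and N5-C6 at the transition state of path 1, 2.19 Å, is longer than N2-C7, 2.14 Å. As for the position along the reaction, the transition state is early in both paths.

Set the two barriers side by side: the barrier in electronic energy above the separated molecules at ωB97M-V/def2-TZVP//B3LYP-D3(BJ)/def2-SVP in the gas phase of path 1 and that of path 2 lie 0.6 kcal/mol apart, which counts as about the same. Path 2 and path 1 lie too close to name a winner.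

Next, the atoms of the alkene. The calculation has C7 with a charge of -0.08 e at the transition state of path 2 and C6 with a charge of -0.12 e. The same pair of carbons on the other orientation shows C6 with a charge of -0.07 e at the transition state of path 1 and C7 with a charge of -0.14 e. Turning to the azide ends, the two paths are about the same in the charge on N5 and the charge on N2, all at the transition state.

For the whole reaction, from the two starting molecules to the closed ring, the reaction energy in electronic energy between the separate, relaxed molecules of the two sides at ωB97M-V/def2-TZVP//B3LYP-D3(BJ)/def2-SVP in the gas phase on path 2, -34.0 kcal/mol, and that on path 1, -34.9 kcal/mol, are about the same. One last look at the barriers: the barrier in electronic energy above the separated molecules at B3LYP-D3(BJ)/def2-SVP in the gas phase on path 2, 12.9 kcal/mol, and that on path 1, 13.5 kcal/mol, are about the same.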